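The reactant `CC(=O)OC[C:8]1=[C:3](C)[C:6](=[O:9])[C:2](=[O:5])[O:7]1` is built on a five-membered ring. C2 carries the carbonyl oxygen O5 and stands between the ring oxygen O7 and C6, which carries O9. C3 bears a methyl group, C8 bears an acetoxymethyl group, and a double bond joins C3 to C8. The whole step is drawn as `CC(=O)OC[C:8]1=[C:3](C)[C:6](=[O:9])[C:2](=[O:5])[O:7]1>>CC(=O)OC[C:8]([C:3](C)=[C:6]=[O:9])=[O:7].[C-:2]#[O+:5]`. The step drawn here, read from left to right, is a loss of carbon monoxide from a furan-2,3-dione to an alpha-oxoketene.

The bonds that must change can be read off the same drawing. O7-C2 and C2-C6 break, so C2 departs with O5. C3-C8 drops to a single bond, O7-C8 rises to a double bond, and C6-C3 rises to a double bond.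

From these structures the forecaster reasoned that rings of this kind lose carbon monoxide on heating and stay intact at room temperature. It inferred the height of the barrier from that behaviour. The forecaster argued that the step would trade two ring bonds for the triple bond of carbon monoxide and added pi bonding in the ketene. It expected the step to cost energy overall, with conjugation in the ketene taking back much of that cost and the opening of the ring helping a little.

What follows is electronic energy at ωB97M-V/def2-TZVP on geometries from B3LYP-D3(BJ)/def2-SVP in the gas phase, with each barrier counted from the reactant at its lowest located minimum, wherever nothing else is named. Reaching the saddle point from the ring costs a barrier of 29.4 kcal/mol above the reactant at its lowest located minimum, in electronic energy at ωB97M-V/def2-TZVP//B3LYP-D3(BJ)/def2-SVP in the gas phase. The blind forecast of 32.0 kcal/mol for the barrier in electronic energy above the reactant at its lowest located minimum at ωB97M-V/def2-TZVP//B3LYP-D3(BJ)/def2-SVP in the gas phase turned out 2.6 kcal/mol too high.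

That figure is one of several that the same saddle point can carry, since the structures can stay fixed while the method for the energy changes. The barrier in electronic energy above the reactant at its lowest located minimum in the gas phase, always with the saddle point and the minima on both sides as optimised at B3LYP-D3(BJ)/def2-SVP, comes to 30.0 kcal/mol at B3LYP-D3(BJ)/def2-SVP, 29.0 kcal/mol at M06-2X/6-311+G(d,p), 36.4 kcal/mol at PBE0-D3(BJ)/def2-SVP and 29.4 kcal/mol at ωB97M-V/def2-TZVP. Each of these values can then be held against the method that supplied the geometries. With B3LYP-D3(BJ)/def2-SVP as the reference, M06-2X/6-311+G(d,p)//B3LYP-D3(BJ)/def2-SVP moves the barrier, counted from the reactant at its lowest located minimum, by no more than 1.0 kcal/mol, in electronic energy in the gas phase: the two values count as about the same. In the second comparison, with B3LYP-D3(BJ)/def2-SVP as the reference, PBE0-D3(BJ)/def2-SVP//B3LYP-D3(BJ)/def2-SVP gives a barrier, counted from the reactant at its lowest located minimum, that is 6.4 kcal/mol higher, in electronic energy in the gas phase.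

What remains is where the step leads. The path closes with a reaction energy of 12.7 kcal/mol between the minima at the two ends of the path, in electronic energy at ωB97M-V/def2-TZVP//B3LYP-D3(BJ)/def2-SVP in the gas phase. The geometry method gives a reaction energy of 19.0 kcal/mol between the minima at the two ends of the path, in electronic energy at B3LYP-D3(BJ)/def2-SVP in the gas phase. Full separation of the products brings a reaction energy of 13.6 kcal/mol between the separate, relaxed molecules of the two sides, in electronic energy at ωB97M-V/def2-TZVP//B3LYP-D3(BJ)/def2-SVP in the gas phase. The blind forecast of 8.0 kcal/mol for the reaction energy in electronic energy between the separate, relaxed molecules of the two sides at ωB97M-V/def2-TZVP//B3LYP-D3(BJ)/def2-SVP in the gas phase turned out 5.6 kcal/mol too low.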